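Which bonds change when these two molecules meet in `[NH:4]=[NH+:1][NH-:8].C[C:6]#[CH:9]>>C[C:6]1=[CH:9][NH:4][NH:1][NH:8]1`?

The step drawn here, read from left to right, is a 1,3-dipolar cycloaddition of an azimine to an alkyne. The alkyne carries a methyl group on C6 and one hydrogen on C9. In the azimine, three nitrogens form a chain, and each bears one hydrogen. N4 stands at one end, joined by a double bond to the middle atom N1, which bears the formal positive charge. N8, at the other end, is singly bonded to N1 and bears the formal negative charge. Two bonds form: N4-C9 joins that end of the chain to the hydrogen-bearing carbon, and N8-C6 joins the other end to the methyl-bearing carbon. N1 and N8 are neutral as drawn in the product. N4-N1 drops to a single bond, and C9-C6, triple in the alkyne, is double in the product.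

Every barrier here is an electronic energy at B3LYP-D3(BJ)/def2-SVP; the geometries are those optimised in the gas phase, and a solvent model enters by single-point energies on them; a barrier is counted from the separated molecules. This step has a barrier of 16.7 kcal/mol in a conductor-like polarizable continuum model of acetonitrile and one of 15.6 kcal/mol in the SMD (solvation model based on density) continuum model of acetonitrile; the shift with the change of model is -1.1 kcal/mol. Taking the 418 counted steps of the class together, eight of ten shifts lie from -1.5 kcal/mol to -0.5 kcal/mol, around a median of -1.0 kcal/mol; this step belongs to those counted and lies within that span. As for a further step of this class, take 1.0 kcal/mol off the value in the conductor-like model of acetonitrile, and the result estimates that step's barrier in the SMD model of acetonitrile, in most cases within 0.5 kcal/mol, the span's greatest distance from the median; the margin is on the shift alone, not on how true either model is. On the present step 16.7 kcal/mol less 1.0 kcal/mol comes out at 15.7 kcal/mol, beside 15.6 kcal/mol computed in the SMD model of acetonitrile, a distance of 0.1 kcal/mol, inside the margin; without the 1.0 kcal/mol of the rule the gap is 1.1 kcal/mol.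

How often such an estimate holds was counted on some computed cases of the class; for further cases it may hold less often.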